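In `CC(=O)O[C:8]1=[CH:4][C@H:6](C)[O:5]1>>CC(=O)O[C:8](/[CH:4]=[CH:6]/C)=[O:5]`, the bonds that have to change are O5-C6, O5-C8, C4-C6 and C8-C4. As drawn, from left to right, this step is a four-electron ring opening of a 2H-oxete. The reactant holds a four-membered ring of three carbon atoms and one oxygen atom. Read round that ring, O5 is bonded to C8 and to C6, C8 is double-bonded to C4, and C4 is bonded to C6. C8 carries an acetoxy group, attached through its ester oxygen, so C8 bears two oxygen atoms: O5 in the ring and the oxygen of the acetoxy group. C4 carries one hydrogen atom. C6 carries one hydrogen atom and a methyl group, and it is the one stereocentre of the reactant, drawn with a defined configuration. O5 carries no substituent.

The product is an open chain, a mixed anhydride of acetic acid and crotonic acid. In it, C8 is a carbonyl carbon with O5 as its carbonyl oxygen, and it remains bonded to the oxygen of the acetoxy group and to C4. C4 and C6 are the two carbon atoms of the alkene, each with one hydrogen atom, and C6 still bears the methyl group. Across that double bond, the methyl group and C8 are drawn trans. As drawn, the product has no stereocentre.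

Read from left to right, O5-C6 breaks, and the ring opens at that bond. It is the one bond that breaks. O5-C8 rises to a double bond. C4-C6 rises to a double bond. C8-C4 drops to a single bond. These three links are present on both sides of the reaction, and between the two sides only their order differs. C4 is the middle atom of the chain C8, C4, C6 on both sides. The acetoxy group sits on C8, the atom shared by O5-C8 and C8-C4. The methyl group sits on C6, the carbon end of O5-C6 and one end of C4-C6. The acetyl carbonyl group stands one oxygen atom away from C8 on both sides, and its bonds are the same in the reactant and the product.

A bond's progress is the share made of its change in Wiberg bond order from end to end of the path; the energies, electronic, in the gas phase, at B3LYP-D3(BJ)/def2-SVP, count from the minimum at the reactant end of the path. This step's barrier is 19.2 kcal/mol and its reaction energy -35.3 kcal/mol. The saddle point has O5-C6 at 1.98 Å (bond order 0.49). 47%: so far the breaking bond has come at the saddle point; over 209 steps of the class, computed alike, the median is 48%, and the middle eight tenths run from 45% to 57%: this step lies inside that span. Halved at the median of their reaction energies, -27.6 kcal/mol, these steps show a median of 48% at the saddle points of the more downhill half and of 50% in the other half: 2 points apart, the more downhill half the less far along, but step by step the tie is weak (a correlation of +0.23 between reaction energy and progress; under +0.50): in this class the two halves do not part clearly; this step is of the more downhill half. Beside two other classes computed alike, from the most downhill on, each with its median reaction energy and the median of how far the bonds have come at its saddle points: 46 steps of the kind a 1,3-dipolar cycloaddition of a nitrile ylide to an alkyne: -91.5 kcal/mol, 16%; this step's own class, 209 steps: -27.6 kcal/mol, 48%; 382 steps of the kind an azide-tetrazole ring closure: +0.9 kcal/mol, 36%. Within 9 points of the median of this step's class: there lie eight of ten or more of its steps, and so much a next step of the class has to allow for. At the more reliable ωB97M-V/def2-TZVP the median reaction energy for the azide-tetrazole ring closure would be about -5 kcal/mol in place of +0.9 kcal/mol, so over half of the steps counted for it are downhill, not uphill.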